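`COC(=O)[C:1]1=[C:5](c2ncco2)[O:3][C:10](=[O:9])[C:4]1=[O:8]`

A: The reactant is a five-membered ring with two adjacent carbonyl groups. C10 carries O9 and stands between the ring oxygen O3 and C4, and C4 carries O8. C5, the other neighbour of O3, bears the oxazole ring. C1, the other neighbour of C4, bears the methyl ester group, and C1 and C5 share the ring double bond.

B: Draw the step for me.

A: Here it is: `COC(=O)[C:1]1=[C:5](c2ncco2)[O:3][C:10](=[O:9])[C:4]1=[O:8]>>COC(=O)[C:1]([C:5](c1ncco1)=[O:3])=[C:4]=[O:8].[C-:10]#[O+:9]`. As drawn, from left to right, this step is a loss of carbon monoxide from a furan-2,3-dione to an alpha-oxoketene.

B: Which bonds have to go?

A: O3-C10 breaks and C10-C4 breaks, so C10 leaves with O9 as carbon monoxide. O3-C5 rises to a double bond, C4-C1 rises to a double bond, C10-O9 rises to a triple bond, and C1-C5 drops to a single bond.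

B: What would one expect from the structures alone?

A: The forecaster reasoned that O3-C10 would loosen first. As that bond stretched, O3 should gain carbonyl character with C5 and C10 should take on acylium character. C10-C4 would lengthen next and would release carbon monoxide.

B: One event or several?

A: The forecaster pictured a single-stage concerted path through one transition state with no intermediate.

B: And the place of that transition state on the path?

A: The forecaster judged it central because the gain in conjugation in the alpha-oxoketene should be substantial. The forecaster guessed a figure for the barrier as well.

B: Now the calculation. What are the terms?

A: Unless something else is named, an energy here is an electronic energy at B3LYP-D3(BJ)/def2-SVP in the gas phase, and a barrier is counted from the minimum at the reactant end of the path. The charges are IAO charges and the bond orders are of Wiberg's kind, in the IAO basis.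

B: Then look at the atoms around C10.

A: At C10, at 3% of the stretch of the path in which the bonds change the electronic energy at B3LYP-D3(BJ)/def2-SVP in the gas phase is 6.8 kcal/mol above the minimum at the reactant end of the path, with O3-C10 at 1.49 Å (bond order 0.84), C10-C4 at 1.61 Å (0.84).

B: Do the two bonds change together or one after the other?

A: The blind forecast that O3-C10 would change before C10-C4 along the path holds: along the path O3-C10 changes before C10-C4. O3-C10 is half changed at 24% of the stretch of the path in which the bonds change. Next, C10-C4 is half changed at 43% of that stretch. The shape of the path: the blind forecast that the path would run in one stage holds: along the path the bonds change in one stage.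

B: Where does the transition state lie?

A: The transition state comes at 46% of the stretch of the path in which the bonds change. The blind forecast that the transition state would be central does not hold: judged by how far the bond changes have come, the transition state is late.

B: And the two bonds at C10 at that point?

A: Around C10, at 46% of the stretch of the path in which the bonds change the electronic energy at B3LYP-D3(BJ)/def2-SVP in the gas phase is 26.9 kcal/mol above the minimum at the reactant end of the path, with O3-C10 at 2.08 Å (bond order 0.23), C10-C4 at 2.03 Å (0.39). At 46% of that stretch the path is not yet at its end: the energy there lies 11.9 kcal/mol above the minimum at the product end of the path. The step carries a reaction energy of 15.0 kcal/mol in electronic energy between the minima at the two ends of the path at B3LYP-D3(BJ)/def2-SVP in the gas phase.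

B: How high is the climb?

A: The climb comes out as a barrier in electronic energy above the minimum at the reactant end of the path at B3LYP-D3(BJ)/def2-SVP in the gas phase that comes to 26.9 kcal/mol. Beside it stands a barrier in electronic energy above the minimum at the reactant end of the path at ωB97M-V/def2-TZVP//B3LYP-D3(BJ)/def2-SVP in the gas phase that comes to 25.4 kcal/mol. As for the height, the blind forecast of 30.0 kcal/mol for the barrier in electronic energy above the minimum at the reactant end of the path at B3LYP-D3(BJ)/def2-SVP in the gas phase was 3.1 kcal/mol too high. With the geometries unchanged, a better level, ωB97M-V/def2-TZVP, gives this step a reaction energy of +7.4 kcal/mol.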